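In `N[CH:8]=[O:1].C=[CH:5]CCNC>>C=[C:5](CCNC)[CH:8](N)[OH:1]` two bonds have to be made, C8-C5 and O1-H5, and one has to be broken, C5-H5. The steps of its class are taken from two public data sets and computed anew: those in which the same pattern of bonds between the same elements forms, breaks and changes in order.

The molecule that carries C8 and O1 is formamide, `N[CH:8]=[O:1]`. Its C8 is the carbonyl carbon: it bears a hydrogen and an amino group, and a double bond joins it to O1, which is terminal and carries nothing else. The other molecule, `C=[CH:5]CCNC`, is an open-chain secondary amine with a terminal alkene at one end. Its nitrogen carries a methyl group and a hydrogen, and two methylene groups link that nitrogen to C5. C5 is the inner carbon of the alkene: it holds a double bond to a methylene end, the chain, and H5. Neither reactant carries a formal charge as drawn, and the product carries none either. Both nitrogen atoms keep all their bonds as drawn, and the double bond at C5 stands on both sides of the reaction.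

Two molecules enter the step and one leaves it. In the same step H5 passes from C5 to O1, the new bond C8-C5 forms, and C8-O1 drops to a single bond. At the saddle point the reacting atoms C5, H5, O1 and C8 form a ring of four atoms. The product, `C=[C:5](CCNC)[CH:8](N)[OH:1]`, has one new carbon-carbon bond and one new hydroxyl group: C5 now bears C8 where it bore H5, and C8 bears the hydroxyl oxygen O1 beside its amino group and its hydrogen.

Gas phase, electronic energies, barriers from the separated molecules; the geometries come from B3LYP-D3(BJ)/def2-SVP. At B3LYP/def2-SVP this step's barrier is 75.5 kcal/mol, at B3LYP-D3(BJ)/def2-SVP 67.8 kcal/mol: a move by -7.7 kcal/mol. Of its class 89 steps are computed alike: for them that move has a median of -4.8 kcal/mol, and eight of ten lie between -6.6 kcal/mol and -3.8 kcal/mol: this step lies under the lower end of that span. What to allow for on a next step of this class computed alike: 1.8 kcal/mol around the barrier at B3LYP/def2-SVP with the class's median added, as in eight of ten or more of these steps. For this step the sum did not come within the allowance: 70.7 kcal/mol, 2.9 kcal/mol from its barrier at B3LYP-D3(BJ)/def2-SVP; with nothing added the two barriers lie 7.7 kcal/mol apart; this step is one of the 89 steps counted.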